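In `CO[CH:1]=[C:6]=O.C1C[CH:9]=[CH:7]O1>>CO[C@H:1]1[C:6](=O)[C@@H:9]2CCO[C@H:7]12`, a methoxy group and one hydrogen sit on C1, and C6, next to it in the ketene, bears a doubly bonded oxygen and no hydrogen; on the other partner, the ring oxygen sits on C7 and a ring methylene group on C9, each of these two carbons also bearing one hydrogen. As drawn, from left to right, this step is a [2+2] cycloaddition of a ketene with an alkene to a cyclobutanone. The left side holds two molecules. One is a ketene with a methoxy substituent, in which C1, C6 and the oxygen form a chain joined by two double bonds. The other is a dihydrofuran, a five-membered cyclic ether with one double bond in its ring. That double bond joins C9 and C7. The right side holds one molecule, a bicyclic ketone in which a four-membered ring and a five-membered cyclic ether share a carbon-carbon bond. C1-C7 forms, linking the carbon with the methoxy group to the carbon with the ring oxygen. C6-C9 forms, linking the carbonyl carbon to the carbon next to the ring methylene group. C1-C6 drops to a single bond, and C9-C7 drops to a single bond. The product is drawn with defined configuration at C1, C7 and C9. A reaction energy is the difference between the separate, relaxed molecules of the two sides; one set of geometries, optimised at B3LYP-D3(BJ)/def2-SVP, serves both levels; the comparison is of electronic energies in the gas phase. This step's reaction energy reads -29.6 kcal/mol at B3LYP/def2-SVP and -35.8 kcal/mol at B3LYP-D3(BJ)/def2-SVP; the shift is -6.2 kcal/mol. In this class, with 85 steps counted, shifts run from -7.5 kcal/mol to -5.0 kcal/mol in eight cases of ten, with a median of -6.2 kcal/mol; this step, one of those counted, lies inside that span. For a further step of this class, take 6.2 kcal/mol off the value at B3LYP/def2-SVP, and the result estimates that step's reaction energy at B3LYP-D3(BJ)/def2-SVP, allowing 1.3 kcal/mol, that span's farthest reach from its median; the margin is on the shift between the two levels alone, not on how accurate either level is. On this step -29.6 kcal/mol less 6.2 kcal/mol gives -35.8 kcal/mol, which is the value computed at B3LYP-D3(BJ)/def2-SVP to the tenth.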